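Working from `[N-:4]=[N+:2]=[O:8].COC[C:7](C(=O)OC)=[CH2:5]>>COC[C@:7]1(C(=O)OC)[N:4]=[N:2][O:8][CH2:5]1`, the bonds to make are O8-C5 and N4-C7, while O8-N2 drops to a single bond and C5-C7 drops to a single bond. As drawn, from left to right, this step is a 1,3-dipolar cycloaddition of nitrous oxide to an alkene.

Nitrous oxide, `[N-:4]=[N+:2]=[O:8]`, is an open chain of three atoms as drawn. N4 stands at one end with a formal negative charge, N2 stands in the middle with a formal positive charge, and O8 stands at the other end. N2 carries a double bond to each neighbour. The alkene, `[CH2:5]=[C:7](COC)C(=O)OC`, has its double bond between C5 and C7. C5 is a bare methylene end, carrying two hydrogens and no other group. C7 is the substituted end: it carries a methoxymethyl group and a methyl ester group, with the ester's carbonyl carbon attached directly to C7. The two ends of the nitrous oxide chain go to different ends of the alkene: O8 goes to the methylene end C5, and N4 goes to the substituted carbon C7. N4-N2 is drawn as a double bond on both sides of the arrow.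

New in the product is a ring of five atoms, running C7, N4, N2, O8, C5, and the formal charges on N4 and N2 are gone. O8 now bears C5, and C7 now bears N4, C5 and its two groups, which makes it a stereocentre as drawn. At the saddle point the reacting atoms form a ring of five atoms, and the ester's carbonyl group there is s-cis to the reacting C5-C7 double bond.

Counted from the separated molecules: electronic energies, gas phase, geometries from B3LYP-D3(BJ)/def2-SVP throughout. Between B3LYP-D3(BJ)/def2-SVP and B3LYP-D3(BJ)/def2-TZVP this step's barrier moves by +3.7 kcal/mol: from 24.2 kcal/mol to 27.9 kcal/mol. Eight of ten of the 75 steps of its class computed alike show a move between +3.0 kcal/mol and +4.0 kcal/mol, with a median of +3.5 kcal/mol: this step lies inside that span. In eight of ten or more of these steps the class's median, added to the barrier at B3LYP-D3(BJ)/def2-SVP, gave the barrier at B3LYP-D3(BJ)/def2-TZVP to within 0.5 kcal/mol: on a next step of the class computed alike allow for that much. This step's own sum, 27.7 kcal/mol, misses its barrier at B3LYP-D3(BJ)/def2-TZVP by 0.2 kcal/mol: within the allowance; without the median added the miss is 3.7 kcal/mol; this step is itself among the 75 steps counted.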